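The groups at the reacting atoms can be read straight off the drawing: `Cc1ccc(C[CH2:4][C:7](=O)[CH:9]=[N+:5]=[N-:8])cc1>>Cc1ccc(C[CH2:4][CH:9]=[C:7]=O)cc1.[N:5]#[N:8]`.

The step drawn here, read from left to right, is a Wolff rearrangement.

The reactant `Cc1ccc(C[CH2:4][C:7](=O)[CH:9]=[N+:5]=[N-:8])cc1` is a diazo ketone. Its carbonyl carbon C7 carries the oxygen, the methylene carbon C4 and the diazo carbon C9. C9 bears one hydrogen and the diazo group, with the formal positive charge on N5 and the formal negative charge on N8. C4 bears two hydrogens and a second methylene group, and that methylene is joined to a benzene ring with a methyl group para to the chain.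

C4-C7 breaks and C4-C9 forms: the chain passes from the carbonyl carbon to its neighbour. C9-N5 breaks as well, and N5 and N8 leave as a nitrogen molecule `N#N`, joined by a triple bond. C7-C9 rises to a double bond. The organic product `Cc1ccc(C[CH2:4][CH:9]=[C:7]=O)cc1` is a ketene: C9 now bears one hydrogen and C4, and C7 bears C9 and the oxygen, through two double bonds.

Both barriers are electronic energies in the gas phase, counted from the reactant at its lowest located minimum, on geometries from B3LYP-D3(BJ)/def2-SVP. From B3LYP/def2-SVP to B3LYP-D3(BJ)/def2-SVP this step's barrier goes from 43.7 kcal/mol to 43.0 kcal/mol: by -0.7 kcal/mol. Among the 107 steps of its class computed alike the median move is 0.0 kcal/mol; between -0.8 kcal/mol and +0.7 kcal/mol lie eight of ten: this step lies inside that span. The class's median move is small, 0.0 kcal/mol, so it is the allowance that counts; what carries over to a next step computed alike is the barrier at B3LYP/def2-SVP plus the class's median, with an allowance of 0.8 kcal/mol, as an estimate of the barrier at B3LYP-D3(BJ)/def2-SVP: in the class itself that held for eight of ten or more of the steps. If nothing is added, this step's barrier at B3LYP/def2-SVP is 0.7 kcal/mol off the one at B3LYP-D3(BJ)/def2-SVP; the class's median added gives a sum of 43.7 kcal/mol, 0.7 kcal/mol away: within the allowance. The 107 steps counted include this step. With the geometries unchanged, a better level, ωB97M-V/def2-TZVP, gives this step a barrier of 32.5 kcal/mol.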